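A: What could the forecaster see? The two drawn structures, `C[C:2]1=[CH:1]O[CH2:5][O:4]1` and `C[C:2](=[O:4])[C@@H:1]1O[CH2:5]1`, the bonds that change, and the method. It saw nothing that the calculation gives.

B: Then read the drawings with me. What changes?

A: The reactant is a ring of five atoms holding two oxygens, with a methyl group on C2. O4-C5 breaks and C1-C5 forms. The product has a ring of three atoms made of C1, C5 and the unlabelled oxygen. C2-C1 drops to a single bond, and C2-O4 rises to a double bond, giving a methyl ketone beside the small ring.

B: And the reacting atoms?

A: C1, C2, O4 and C5 make a ring of four atoms at the transition state.

B: How did the forecaster reason toward a barrier?

A: The forecaster pictured C5 shifting from O4 to C1 in a single motion. It reasoned that C1 and C5 would have to come to bonding distance while O4 kept part of its hold on C5. It expected the new small ring to close at an acute angle, and it expected that to be costly. The forecaster thought the methyl group and the oxygen on C1 would help only somewhat. A high barrier was therefore expected.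

B: And the look of the saddle point?

A: The forecaster judged that the carbonyl gained and the small ring made would roughly offset each other. It therefore expected a central transition state, with both the forming and the breaking bond stretched.

B: Now the geometry. What do the changing bonds look like in the stable structures?

A: The calculation gives O4-C5 at 1.41 Å in the reactant as the data set optimised it, and it gives C1-C5 at 1.47 Å in the product as the data set optimised it.

B: And at the saddle point?

A: There the calculation gives 2.50 Å for O4-C5 and 1.97 Å for C1-C5 at the transition state, with a single imaginary frequency of 666i cm-1.

B: Distances alone say nothing of bonding. What do you mean by bond order?

A: A word on terms: by bond order is meant the Wiberg bond order in the IAO basis, by charge the IAO charge, at B3LYP-D3(BJ)/def2-SVP on the data set's geometries. The calculation finds an O4-C5 bond order of 0.16 at the transition state and a C1-C5 bond order of 0.47.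

B: How large is each bond's share of its change?

A: On the breaking bond: O4-C5 has made 86% of its change in bond order. On the forming bond: C1-C5 has made 48% of its change in bond order. O4-C5 is further along than C1-C5 at the transition state.

B: The other two bonds of the four-atom ring?

A: The calculation shows a C2-C1 bond order of 1.20 at the transition state and a C2-O4 bond order of 1.65.

B: Does charge gather on the oxygen?

A: The calculation puts O4 with a charge of -0.37 e in the reactant as the data set optimised it, and beside that O4 with a charge of -0.47 e at the transition state.

B: Then the energies. By what convention?

A: For all of them, barriers are counted from the reactant as the data set optimised it; unless something else is named they are given in enthalpy, in the gas phase, at ωB97X-D3/def2-TZVP. The saddle point and the energies at ωB97X-D3/def2-TZVP come from the data set of Grambow, Pattanaik and Green, which checked that the motion of the imaginary mode fits the bonds that change and reports no path followed down from the saddle point; ours, on the data set's geometries, are the bond orders, the charges and any energy named at B3LYP-D3(BJ)/def2-SVP. The data set lists this step in the opposite direction: the side told here as the reactant is the one that it lists as the product, and the barrier told here is counted from the data set's own energies of the saddle point and of that side.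

B: How high is it?

A: The calculation gives a barrier of 53.7 kcal/mol in enthalpy at ωB97X-D3/def2-TZVP in the gas phase (above the reactant as the data set optimised it).

B: And between the two sides?

A: It gives a reaction energy of -0.2 kcal/mol in enthalpy at ωB97X-D3/def2-TZVP in the gas phase (between the two sides as the data set optimised them). For the way back there is a reverse barrier in enthalpy at ωB97X-D3/def2-TZVP in the gas phase (above the product as the data set optimised it) that comes to 53.9 kcal/mol.

B: Take the forecast item by item. The barrier?

A: On the barrier: the blind forecast of 47.0 kcal/mol for the barrier in enthalpy at ωB97X-D3/def2-TZVP in the gas phase (above the reactant as the data set optimised it) lies 6.7 kcal/mol under the calculated value.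

B: The breaking bond?

A: On its length: the blind forecast of 1.90 Å for O4-C5 at the transition state is 0.60 Å shorter than the calculated value.

B: The forming bond?

A: On its length: the forecast of 2.05 Å for C1-C5 is 0.08 Å longer than the calculated value and counts as a hit.

B: And the position of the saddle point?

A: On that: the blind forecast that the transition state would be central does not hold: the saddle point is late.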